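You asked me: for this dipole and this alkene, what separates the endo path from the exo path, and how high is each barrier?

Let us begin with what the two paths share, and that is every bond you can draw. The dipole is `C[N+:4](=[CH2:6])[CH2-:7]`. Read it atom by atom: N4 carries a methyl group and the plus charge, C6 is double-bonded to N4, and C7 is a methylene end with the minus charge, singly bonded to N4. The alkene is `CCC/[CH:9]=[CH:1]/C`, with a methyl group on C1, a propyl chain on C9, and the two groups trans across the double bond.

Now bring the two molecules together, in the same way on both paths. C6 meets C1 and C7 meets C9, so two bonds form: C6-C1 and C7-C9. C6-N4 drops to a single bond, and C1-C9 drops to a single bond. N4, C6, C1, C9 and C7 then make a ring of five atoms, and the product is drawn with no formal charges.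

Where, then, is the fork? It lies in the shape of the transition state, endo or exo. The endo path ends in `CCC[C@H:9]1[CH2:7][N:4](C)[CH2:6][C@@H:1]1C`, the exo path in `CCC[C@@H:9]1[CH2:7][N:4](C)[CH2:6][C@H:1]1C`. Compare the two strings at C9 and at C1: the connectivity is identical, and the configuration at each of these two ring carbons is written the opposite way round. These are mirror images, and the hand drawn is arbitrary, since each path gives both.

That leaves two open questions for us. How high is the barrier on each path, counted from the same starting molecules? And how do the two transition states compare in their bonds and charges?

Take the energies now. The setting, unless another is named: electronic energy, ωB97M-V/def2-TZVP//B3LYP-D3(BJ)/def2-SVP, the gas phase, with a barrier measured from the separated molecules. Each path comes to its barrier here: the barrier in electronic energy above the separated molecules at ωB97M-V/def2-TZVP//B3LYP-D3(BJ)/def2-SVP in the gas phase on the exo path, 2.1 kcal/mol, and that on the endo path, 2.1 kcal/mol, are about the same. Put as a gap between the two, the barrier in electronic energy above the separated molecules at ωB97M-V/def2-TZVP//B3LYP-D3(BJ)/def2-SVP in the gas phase of the endo path and that of the exo path lie 0.0 kcal/mol apart, which counts as about the same. For the two paths as rivals, the exo path and the endo path lie too close to name a winner.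

Now open up the transition states themselves, where the reacting atoms form a ring of five atoms on each path. Before we read any bonds there, a note on the quantities: the charges are IAO charges and the bond orders are of Wiberg's kind, in the IAO basis, at B3LYP-D3(BJ)/def2-SVP. Put the two transition states side by side, and the two paths are about the same in the share of its change in bond order that C6-C1 has made, the share of its change in bond order that C7-C9 has made, the charge on C6, the charge on C7, the charge on C1 and the charge on C9, all at the transition state.

Each path also deserves a look of its own. Of the two new bonds, which has come further on the endo path? At the endo transition state, C6-C1 and C7-C9 are about equally far along. Ask the same question on the exo path, and C7-C9 and C6-C1 are about equally far along at the exo transition state. And where does the transition state stand between the starting molecules and the ring? The transition state is early in both paths.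

Now go to the end of each path, to the two products we drew. How much energy separates them from the starting molecules? The reaction energy in electronic energy between the separate, relaxed molecules of the two sides at ωB97M-V/def2-TZVP//B3LYP-D3(BJ)/def2-SVP in the gas phase on the exo path, -73.0 kcal/mol, and that on the endo path, -73.0 kcal/mol, are about the same.

A final pair of barriers is there for you to set beside the first pair: the barrier in electronic energy above the separated molecules at B3LYP-D3(BJ)/def2-SVP in the gas phase on the exo path, -1.0 kcal/mol, and that on the endo path, -1.0 kcal/mol, are about the same.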